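`[CuH:4]<-1(<-[CH:1](CSC(=S)n2cnc3c2cccc3)=[CH2:5]1)<-[C:3]1N(c2c(cc(C)cc2C)C)C=CN1c1c(cc(cc1C)C)C>>[Cu:4]([C@@H:1](CSC(=S)n1cnc2ccccc21)[CH3:5])<-[C:3]1N(C=CN1c1c(C)cc(C)cc1C)c1c(cc(cc1C)C)C`. By the drawing, C5-H4 forms while Cu4-H4 and Cu4-C5 break. The step is an insertion of an alkene into a copper-hydrogen bond that leaves copper on the inner carbon. An arrow marks a ligand atom that lends electrons to the metal, and arrows from neighbouring carbons stand for one side-on hold. Read in this way, the start has a hydride, H4, on Cu4, together with the alkene C1-C5, held through both of its carbons. C5 is the terminal methylene carbon. C1 carries the side chain, which ends in a thiocarbonyl group attached to a nitrogen of a fused aromatic ring system. The ligands of Cu4 at the start include a dimesityl imidazolylidene carbene, and C3 is its donor carbon. In the end structure, Cu4 holds C1 by an ordinary single bond and stays attached to C3, while C5 has become a methyl group carrying the former H4. C1 is now a stereocentre, and C1-C5 is a single bond. The side chain and its thiocarbonyl group appear unchanged at both ends of the step, as do the carbene ring and its aryl groups. Energies and geometries stem from a neural network potential named OrbMol v2; OrbMol v2 imitates ωB97M-V/def2-TZVPD, and a small network taught at that level on similar steps corrected geometries and energies alike.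

The drawing leaves some matters open. Which way does the alkene add to the copper-hydrogen unit? The drawing fixed the direction of addition, the calculation did not choose it, and the direction that puts Cu4 on C5 is not covered here. Could another part of the molecule react instead? No other reactive group of the molecule was tested. Which spin state applies? The complex was taken as a singlet throughout.

Now for the shape, beginning with the atom in motion. In the first minimum Cu4-H4 is 1.57 Å, at the transition state 1.61 Å. C5-H4 is 1.59 Å in the transition state and 1.09 Å in the second minimum. The carbon that receives H4 also has its tie to the metal to follow. Cu4-C5 is 2.02 Å in the first minimum, 2.01 Å at the saddle point and 2.99 Å in the second minimum. The alkene unit itself gives the next set of values. C1-C5 moves from 1.38 Å in the first minimum to 1.45 Å in the transition structure and to 1.53 Å in the second minimum. Two further contacts to the metal complete the geometry. In the second minimum Cu4-C1 reads 1.96 Å, and at the saddle point Cu4-C3 is 1.91 Å, in the second minimum 1.93 Å.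

The energies come last. The zero is the starting form, with gas-phase electronic energy. The step has a 13.0 kcal/mol barrier. The barrier is that of a single starting conformer. The step ends 21.3 kcal/mol below its start, and the same profile gives 34.3 kcal/mol for the reverse step. One caution belongs to the final answer. Electronic energies include no zero-point energy, and a hydrogen moves in this step.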